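The bonds to be made and broken are named by the atom labels of the reaction `O=C[C@H]1[C@H](c2ccccc2)[C@@H:3]2[CH:9]=[CH:1][C@H:8]1[C:5](=O)[O:6]2>>O=[C:5]=[O:6].O=C[C@H]1[C@H](c2ccccc2)[CH:3]=[CH:9][CH:1]=[CH:8]1`. As drawn, from left to right, this step is a retro-Diels-Alder loss of carbon dioxide from the bicyclic adduct of a 2-pyrone and an alkene. C8-C5 and C3-O6 are the two bonds that break, and no bond forms between atoms that are separate in the reactant. The reactant is one bicyclic molecule with eight ring atoms and with C3 and C8 as its bridgeheads. Three two-atom bridges join these bridgeheads: the ester unit C5 and O6, the alkene unit C9 and C1, and a saturated pair of carbons. In the saturated pair, the carbon attached to C3 bears a phenyl group and the carbon attached to C8 bears a formyl group. C3 and C8 each carry one hydrogen, and C5 carries a carbonyl oxygen beside O6. The product side holds two molecules. One is carbon dioxide, made up of C5, O6 and the carbonyl oxygen; O6-C5 rises to a double bond. The other is a six-membered carbocycle, whose ring consists of C3, C9, C1, C8 and the saturated pair. In this ring, C8-C1 rises to a double bond, C9-C3 rises to a double bond, and C1-C9 drops to a single bond. The two new double bonds are linked through C1-C9 as a conjugated diene. C3 and C8 are stereocentres in the reactant and alkene carbons in the diene. A reaction energy here is the product side's energy less the reactant side's, taken between the separate, relaxed molecules of the two sides; the class is one in which one molecule becomes two; everything here is at B3LYP-D3(BJ)/def2-SVP in the gas phase, the geometries and harmonic frequencies too. This step has an electronic reaction energy of -4.3 kcal/mol; with zero-point energy it stands at -7.8 kcal/mol: a correction of -3.5 kcal/mol. Every vibration keeps some energy even at absolute zero, its zero-point energy; one molecule ends as two, so some vibrations have turned into free motion, and the product side holds less zero-point energy. For the 8,144 computed steps of whatever class in which one molecule becomes two, the largest with 24 non-hydrogen atoms, around a median of -3.8 kcal/mol, four in five of the corrections lie from -5.0 kcal/mol to -2.4 kcal/mol; for a step whose class is not counted, that gives: electronic reaction energy less 3.8 kcal/mol, margin 1.4 kcal/mol. For the 384 steps counted in this class alone the correction has a median of -3.6 kcal/mol and spans -3.8 kcal/mol to -3.1 kcal/mol in four cases of five; the step told here stands inside that range. For a further step of the class: take 3.6 kcal/mol off its electronic reaction energy to obtain the one with zero-point energy; margin 0.5 kcal/mol, that range's farthest reach from its median; it is the correction's spread that the margin measures: how accurate the reaction energy is at this level is another matter. For this step the count of molecules alone leads to -8.1 kcal/mol, the calculation to -7.8 kcal/mol: a gap of 0.3 kcal/mol, inside the count's margin of 1.4 kcal/mol. The class's rule, worked likewise: -4.3 kcal/mol less 3.6 kcal/mol gives -7.9 kcal/mol, 0.1 kcal/mol from the computed -7.8 kcal/mol, inside the class's margin of 0.5 kcal/mol; of the two the class's rule lands nearer.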